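`C/[N:1]=[CH:6]/[CH:8]=[C:3](/c1ccccn1)[CH3:7]`

Take the structures as drawn, and start at the two ends of the chain. N1 carries a methyl group and is joined by a double bond to C6. At the other end, C3 carries a pyridine ring and the methyl carbon C7, and H7 is one of the hydrogens on C7. Between them stand C6 and C8, each with one hydrogen, and C8 is joined to C3 by a double bond. Here is the reaction: `C/[N:1]=[CH:6]/[CH:8]=[C:3](/c1ccccn1)[CH3:7]>>C[NH:1]/[CH:6]=[CH:8]\[C:3](c1ccccn1)=[CH2:7]`. As drawn, from left to right, this step is a [1,5] sigmatropic shift of hydrogen from a methyl group, cis to the imine carbon and facing the lone pair of nitrogen, to the nitrogen of a 1-azadiene, giving a dienamine.

What must change? H7-N1 forms and H7-C7 breaks. On the drawn structures, C7-C3 rises to a double bond, C8-C6 rises to a double bond, C3-C8 drops to a single bond and C6-N1 drops to a single bond.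

Here is what one would expect from these structures alone. The forecaster reasoned that the electrons should reorganize around a cyclic arrangement of atoms in a single event, with no intermediate and no hidden second stage. It reasoned that H7-C7 and H7-N1 should therefore change together. The transition state would sit near the middle of the path, with the hydrogen shared between carbon and nitrogen. The forecaster reasoned that nitrogen as the receiving atom should ease the shift, but it reasoned that the passage of the hydrogen between two atoms of different size should still cost energy.

Now you can follow the calculation, and you need its conventions: unless something else is named, an energy here is an electronic energy at B3LYP-D3(BJ)/def2-SVP in the gas phase and a barrier is counted from the minimum at the reactant end of the path. The bond orders are of Wiberg's kind, in the IAO basis and the charges are IAO charges.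

Keep your eye on H7 and on its two neighbours, C7 and N1. 5% into the stretch of the path in which the bonds change, the electronic energy at B3LYP-D3(BJ)/def2-SVP in the gas phase stands at 11.5 kcal/mol above the minimum at the reactant end of the path; H7-N1 is 1.83 Å long (bond order 0.07), H7-C7 is 1.10 Å long (0.86).

Where does the transition state lie? The transition state lies at 42% of the stretch of the path in which the bonds change. On its position: the blind forecast that the transition state would be central holds: the two forming and breaking bonds have made 52% of their change in bond order at the transition state, on average: by that measure (under 40% early, over 60% late) it is central; where it lies on the way, in per cent of the stretch, is another measure.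

How high does that point stand? The calculation gives a barrier of 29.2 kcal/mol at ωB97M-V/def2-TZVP//B3LYP-D3(BJ)/def2-SVP in the gas phase, in electronic energy, above the minimum at the reactant end of the path. Its companion on the path's own profile is a barrier of 26.1 kcal/mol at B3LYP-D3(BJ)/def2-SVP in the gas phase, in electronic energy, above the minimum at the reactant end of the path. The blind forecast of 33.0 kcal/mol for the barrier in electronic energy above the minimum at the reactant end of the path at B3LYP-D3(BJ)/def2-SVP in the gas phase proved 6.9 kcal/mol too high.

Now turn to the two bonds at H7. Do H7-N1 and H7-C7 change together or one after the other? H7-N1 is half changed at 42% of the stretch of the path in which the bonds change, and H7-C7 is half changed at 40% of that stretch. The blind forecast that the two bonds would change together along the path is left without a verdict here.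

And the course of the path as a whole? The forecast that the path would run in one stage holds: along the path the bonds change in one stage.

Look again at H7-N1 and H7-C7. 75% into the stretch of the path in which the bonds change, the electronic energy at B3LYP-D3(BJ)/def2-SVP in the gas phase stands at 15.1 kcal/mol above the minimum at the reactant end of the path; H7-N1 is 1.03 Å long (bond order 0.80), H7-C7 is 1.80 Å long (0.09).

At 75% of that stretch the path is not yet at its end: the energy there lies 10.1 kcal/mol above the minimum at the product end of the path. The step carries a reaction energy of 5.0 kcal/mol at B3LYP-D3(BJ)/def2-SVP in the gas phase, in electronic energy, between the minima at the two ends of the path.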